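What does the step `[CH:9]#[N+:6][NH-:5].CC(=O)O[CH:1]=[CH2:4]>>CC(=O)O[C@@H:1]1[NH:5][N:6]=[CH:9][CH2:4]1` do to its bonds, and what barrier does the calculation give for it?

As drawn, from left to right, this step is a 1,3-dipolar cycloaddition of a nitrile imine to an alkene.

Two bonds have to be made: C9-C4 forms between two carbon atoms, and N5-C1 forms between a nitrogen and a carbon. No bond has to be broken outright. Three bonds join atoms that stay joined. C9-N6 is drawn triple on the left of the arrow and double on the right. C4-C1 drops to a single bond. N6-N5 is drawn single on both sides.

The nitrile imine is a chain of three heavy atoms. C9 is its carbon end and carries one hydrogen. N6, in the centre, carries no hydrogen and bears the formal positive charge. N5 is the nitrogen end, with one hydrogen and the formal negative charge. The chain has no other substituent.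

The alkene is vinyl acetate. C1 carries one hydrogen and the ester oxygen of the acetate group. C4 is the methylene end, with two hydrogens and no other substituent. The carbon end of the chain meets this methylene end, and the nitrogen end meets the carbon that holds the acetate group. At the saddle point the reacting atoms C9, C4, C1, N5 and N6 form a ring of five atoms.

The product carries no formal charge, and what is new in it is a five-membered ring. C1 is now a stereocentre, with its acetate oxygen and one hydrogen; N5 bears its hydrogen, C9 its hydrogen, and C4 two hydrogens.

On geometries from B3LYP-D3(BJ)/def2-SVP throughout: electronic energies in the gas phase, with barriers from the separated molecules.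

This step's barrier reads 4.2 kcal/mol at B3LYP-D3(BJ)/def2-SVP and 6.3 kcal/mol at B3LYP-D3(BJ)/def2-TZVP, a move by +2.1 kcal/mol.

For that change the class's median is +2.6 kcal/mol over 173 steps computed alike; eight of ten lie between +2.1 kcal/mol and +3.9 kcal/mol; this step lies at the lower edge of that span.

What to allow for on a next step of this class computed alike: 1.3 kcal/mol around the barrier at B3LYP-D3(BJ)/def2-SVP with the class's median added, as in eight of ten or more of these steps.

On this step itself 4.2 kcal/mol with the median added gives 6.8 kcal/mol, 0.5 kcal/mol from the 6.3 kcal/mol at B3LYP-D3(BJ)/def2-TZVP: within that allowance.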